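I start with what is drawn. One molecule is `[BH3-:5][NH3+:1]`: a boron with a formal negative charge joined to a nitrogen with a formal positive charge, each carrying hydrogens. The other is `[CH:7](=[N:2]\c1ncco1)/c1ccccc1`. Its carbon C7 bears a phenyl ring and one hydrogen. Its nitrogen N2 bears an oxazolyl ring, a five-membered ring with one oxygen and one nitrogen. C7 and N2 are drawn with a double bond between them.

Now the bookkeeping. H5-C7 forms and B5-H5 breaks. H1-N2 forms and H1-N1 breaks. C7-N2 drops to a single bond. The products are `BN` and `c1ccc(CNc2ncco2)cc1`.

What would one expect without a computer? The forecaster reasoned that the oxazolyl ring should pull density from the nitrogen, and that the carbon should then take up hydride more readily. It thought that transfers of this family usually have a certain height of barrier, and that this polarisation should keep the present case away from the upper end. For the reaction energy, the forecaster argued that saturating the double bond should release energy, while it expected the loss of two hydrogens from the boron partner to cost some of it back. It expected a net release.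

I need a convention before any energy: the level is ωB97M-V/def2-TZVP//B3LYP-D3(BJ)/def2-SVP in the gas phase and the energies are given in electronic energy, unless something else is named; a barrier is counted from the separated molecules. For this saddle point I get a barrier in electronic energy above the separated molecules at ωB97M-V/def2-TZVP//B3LYP-D3(BJ)/def2-SVP in the gas phase that comes to 8.6 kcal/mol. On the height of the climb: the blind forecast of 24.0 kcal/mol for the barrier in electronic energy above the separated molecules at ωB97M-V/def2-TZVP//B3LYP-D3(BJ)/def2-SVP in the gas phase lies 15.4 kcal/mol over the calculated value. The blind forecast of -12.0 kcal/mol for the reaction energy in electronic energy between the separate, relaxed molecules of the two sides at ωB97M-V/def2-TZVP//B3LYP-D3(BJ)/def2-SVP in the gas phase lies 17.8 kcal/mol over the calculated value.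

Next I change the kind of energy and keep the saddle point. With vibrations at rest included, going from electronic energy to electronic energy with zero-point energy at B3LYP-D3(BJ)/def2-SVP in the gas phase moves the barrier, counted from the separated molecules, by 0.9 kcal/mol, which counts as about the same. The enthalpy of activation is the heat content of the saddle point minus that of the starting molecules, thermal terms included. Here going from electronic energy to enthalpy at B3LYP-D3(BJ)/def2-SVP in the gas phase lowers the barrier, counted from the separated molecules, by 1.8 kcal/mol. Then comes the free energy, where going from electronic energy to free energy (harmonic, 1 atm) at B3LYP-D3(BJ)/def2-SVP in the gas phase raises the barrier, counted from the separated molecules, by 10.3 kcal/mol. With the low modes treated separately, the same saddle point has a barrier in free energy (low modes after Grimme, 1 atm) above the separated molecules at ωB97M-V/def2-TZVP//B3LYP-D3(BJ)/def2-SVP in the gas phase that comes to 19.6 kcal/mol. At the other standard state it has a barrier in free energy (low modes after Grimme, 1 M) above the separated molecules at ωB97M-V/def2-TZVP//B3LYP-D3(BJ)/def2-SVP in the gas phase that comes to 17.7 kcal/mol.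

Last, I keep the geometries and change the level: with the saddle point and the minima on both sides kept as optimised at B3LYP-D3(BJ)/def2-SVP, the barrier in electronic energy above the separated molecules in the gas phase comes to 3.3 kcal/mol at B3LYP-D3(BJ)/def2-SVP, 0.1 kcal/mol at PBE0-D3(BJ)/def2-SVP, 3.6 kcal/mol at PBE0-D3(BJ)/def2-TZVP, 3.8 kcal/mol at ωB97X-D/def2-SVP and 8.6 kcal/mol at ωB97M-V/def2-TZVP. Against the geometry's own level, in electronic energy in the gas phase, the change from B3LYP-D3(BJ)/def2-SVP to PBE0-D3(BJ)/def2-SVP//B3LYP-D3(BJ)/def2-SVP lowers the barrier, counted from the separated molecules, by 3.2 kcal/mol.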